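In `O=[CH:3][CH2:9][C:8](O)=[CH2:7]>>O=[CH:3][C:8]1(O)[CH2:7][CH2:9]1`, the bonds to be made are C9-C7 and C8-C3, and the bond to be broken is C9-C3. What is called its class here: steps of two public data sets, computed anew, whose bonds form, break and change in order between the same elements and in the same pattern as this one's.

What is the starting molecule? It is an open chain of four carbons, in the sequence C3, C9, C8, C7, with an aldehyde at one end and an enol at the other. C3 is the aldehyde carbon, and it bears the carbonyl oxygen and one hydrogen. C9 is a methylene group between C3 and C8. C8 bears a hydroxyl group and has a double bond to C7, and C7 is a methylene end.

What changes at the reacting atoms? C9-C3 breaks and C8-C3 forms: the formyl group, C3 with its oxygen and its hydrogen, changes its point of attachment from C9 to C8. C9-C7 is a new bond, and C8-C7 drops to a single bond. At the saddle point the reacting atoms form a ring of four atoms.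

What stays as it was? The hydroxyl group stays on C8, and C8 and C9 stay bonded to each other. The carbon-oxygen double bond of the formyl group is drawn on both sides. No hydrogen changes its carbon as drawn, and neither molecule carries a formal charge. Both structures hold the same atoms, so the step is an isomerisation.

What is new in the product? It holds a cyclopropane ring of three carbons, C7, C8 and C9, and C8 now bears the formyl group beside its hydroxyl group.

Barriers from the minimum at the reactant end of the path, in electronic energy, in the gas phase, on geometries optimised at B3LYP-D3(BJ)/def2-SVP. +1.3 kcal/mol: by so much this step's barrier moves from M06-2X/def2-TZVP, 74.2 kcal/mol, to ωB97M-V/def2-TZVP, 75.5 kcal/mol. Over 256 steps of the class, computed alike, that change has a median of +0.8 kcal/mol; its middle eight tenths run from -0.4 kcal/mol to +2.1 kcal/mol: this step lies inside that span. In eight of ten or more of these steps the class's median, added to the barrier at M06-2X/def2-TZVP, gave the barrier at ωB97M-V/def2-TZVP to within 1.3 kcal/mol: on a next step of the class computed alike allow for that much. For this step too the sum came within the allowance: 75.0 kcal/mol, 0.5 kcal/mol from its barrier at ωB97M-V/def2-TZVP; with nothing added the two barriers lie 1.3 kcal/mol apart; this step is one of the 256 steps counted.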